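One group changes, and I start there. I write the hydrogen member as drawn: `[CH2:2]=[CH:1][CH:7]=[CH2:4].Fc1ccc(C[CH:6]=[O:9])cc1>>Fc1ccc(C[C@H:6]2[CH2:2][CH:1]=[CH:7][CH2:4][O:9]2)cc1`. Then the fluoro member: `F/[CH:4]=[CH:7]/[CH:1]=[CH2:2].Fc1ccc(C[CH:6]=[O:9])cc1>>Fc1ccc(C[C@H:6]2[CH2:2][CH:1]=[CH:7][C@@H:4](F)[O:9]2)cc1`. The partner `O=CCc1ccc(F)cc1` stays the same in both. The diene carries the change: on C4, a fluorine stands where the other member has a hydrogen.

Now the bonds. C2-C6 forms. C4-O9 forms. A ring of six atoms closes in the product. C6-O9 drops to a single bond. C1-C7 rises to a double bond. C2-C1 and C7-C4 drop to single bonds. The fluorine stands directly on an atom that gains a bond. I hold on to that.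

My questions are plain. What does one fluorine on C4 do to the barrier? What happens at C4 itself at the transition state? Does C2-C6, at the other end of the diene, feel it? I leave these open and take them in turn.

The barrier comes first. Energies are given in electronic energy at ωB97M-V/def2-TZVP//B3LYP-D3(BJ)/def2-SVP in the gas phase and a barrier is counted from the separated molecules, unless something else is named. From the hydrogen member to the fluoro member the barrier in electronic energy above the separated molecules at ωB97M-V/def2-TZVP//B3LYP-D3(BJ)/def2-SVP in the gas phase goes down by 4.0 kcal/mol, from 24.4 kcal/mol to 20.4 kcal/mol.

Now I look into each transition state. Bond orders are Wiberg bond orders in the IAO basis and charges are IAO charges, at B3LYP-D3(BJ)/def2-SVP. The fluorine stands on C4. The bond to ask about is C4-O9, with C2-C6 beside it. Where do these two stand in the fluoro member? C2-C6 is further along than C4-O9 at the transition state of the fluoro member. How evenly do the bonds change in each member? The synchronicity at the transition state of the hydrogen member, 0.83, is larger than that at the transition state of the fluoro member, 0.73.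

I turn to the atom that bears the change. The charge on C4 at the transition state of the hydrogen member, -0.13 e, is more negative than that at the transition state of the fluoro member, 0.29 e. Then the oxygen that bonds to C4. The hydrogen member shows O9 with a charge of -0.46 e at the transition state of the hydrogen member, and the fluoro member shows O9 with a charge of -0.48 e at the transition state of the fluoro member. What about the mean progress of the forming bonds, and the atoms C2 and C6? The two members are about the same in the mean share of their change in bond order that the two forming bonds have made, the charge on C2 and the charge on C6, all at the transition state.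

I commit to that and move on. Where does each member end? The reaction energy in electronic energy between the separate, relaxed molecules of the two sides at ωB97M-V/def2-TZVP//B3LYP-D3(BJ)/def2-SVP in the gas phase for the fluoro member, -35.3 kcal/mol, is lower than that for the hydrogen member, -28.5 kcal/mol. One check remains: what are the barriers at the level of the geometries? The barrier in electronic energy above the separated molecules at B3LYP-D3(BJ)/def2-SVP in the gas phase for the fluoro member, 13.9 kcal/mol, is lower than that for the hydrogen member, 17.7 kcal/mol.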